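Bonds first, on this catalytic step: `CC1(C)Cc2o/c(=N\C3CCCCC3)oc2[C:6](=[O:7])C1.[IrH+:3]<-1<-2<-3<-45(<-[NH2:1]CC[N:5]5S(C)(=O)=O)<-[cH]5[cH]1[cH]4[cH]3[cH-]25>>CC1(C)Cc2o/c(=N\C3CCCCC3)oc2[C@@H:6]([OH:7])C1.[Ir+:3]<-1<-2<-3<-45(<-[cH-]6[cH]4[cH]1[cH]3[cH]26)[NH:1]CC[N:5]5S(=O)(=O)C`

As drawn, C6-H3 and O7-H1 form while Ir3-H3 and N1-H1 break. What happens here is the reduction of a carbonyl group by an iridium hydride and the amine bound beside it. In the drawing, H3 sits on Ir3 and H1 sits on N1, while the ketone C6-O7 belongs to a carbocycle carrying a pair of methyl groups, fused to a ring of carbon and oxygen that bears a cyclohexyl imine. The end form is an alcohol on that carbocycle and an amido iridium complex. The source of the energies and coordinates is a neural network potential named OrbMol v2. The ligands on Ir3 at the start include cyclopentadienyl and a mesylated ethylenediamine. Arrows mark atoms through which ligands lend electrons to the metal, and arrows from neighbouring carbons stand for one side-on hold. The charges drawn on the metal and on its ring cancel, and the complex is neutral.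

The drawing leaves a few things open. Do the partners stay together as one unit, or do they drift apart? The two molecules make up one complex at the start and at the end. Which way round does the ketone meet the metal complex? The aromatic ring on C6 points away from the ring ligand of Ir3, and the opposite arrangement was not computed. How far along is each travelling hydrogen at the top of the climb? At the transition state the hydride lies nearer to carbon than to the metal but still bridges both, and the proton is on the move.

Now for the shape along the path, hydrogens first. Ir3-H3 passes from 1.58 Å in the first minimum to 1.86 Å in the transition structure, and at the saddle point C6-H3 is 1.24 Å, in the second minimum 1.10 Å. N1-H1 is 1.02 Å in the first minimum and 1.21 Å in the transition structure, and in the second minimum O7-H1 is 0.97 Å. The saddle-point length of O7-H1 is left out, as the method fixes it less well. The heavy atoms around them travel as well. O7-C6 runs from 1.22 Å through 1.32 Å at the saddle to 1.42 Å, and Ir3-N1 goes from 2.13 Å through 2.08 Å at the transition state to 1.90 Å. Ir3-N5 is 2.13 Å in the first minimum, 2.06 Å at the transition state and 2.05 Å in the second minimum. Then comes the line-up of each hydrogen between its partners. At the saddle point the angle Ir3-H3-C6 comes to 149°, and at the transition state the angle N1-H1-O7 comes to 164°.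

That leaves the energies. OrbMol v2 was fitted to ωB97M-V/def2-TZVPD; a small network trained at this level on similar steps corrected the electronic energies. Zero-point energy is left out of the electronic energies, while a hydrogen moves in this step. The zero is the starting form, in gas-phase electronic energy. The step has to clear a barrier of 24.5 kcal/mol. Just one starting conformer and arrangement of the partners was followed. The second minimum sits 7.3 kcal/mol above the first, which leaves 17.2 kcal/mol for the reverse step.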